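The question is which bonds the step `CC[C:2]#[N+:3][CH2-:4].COC[N:5]=[CH2:7]>>CC[C:2]1=[N:3][CH2:4][N:5](COC)[CH2:7]1` makes and how this step stands in its class. In the molecule `[CH2-:4][N+:3]#[C:2]CC`, C2 carries an ethyl group and stands at the triple-bonded end; N3, in the middle, bears a formal positive charge, and C4, a methylene end, bears a formal negative charge. The other molecule, `[CH2:7]=[N:5]COC`, has a methoxymethyl group on N5 and a methylene end, C7, doubly bonded to N5. The step drawn here, read from left to right, is a 1,3-dipolar cycloaddition of a nitrile ylide to an imine. The product `CC[C:2]1=[N:3][CH2:4][N:5](COC)[CH2:7]1` is a neutral molecule with a five-membered ring. Two bonds form: the new bond C2-C7 joins the ethyl-bearing carbon to the methylene end of the imine, and the new bond C4-N5 joins the methylene end of the ylide to the imine nitrogen. No bond breaks as drawn. C7-N5 drops to a single bond. The triple bond of the ylide stands as a double bond in the product. The formal charges on N3 and C4 are gone. N5 now has three carbon neighbours, one of them in the methoxymethyl group. C4 and C7 each carry two hydrogens in the ring.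

Reaction energies are differences between the separate, relaxed molecules of the two sides; the comparison is of electronic energies in the gas phase; the geometries come from B3LYP-D3(BJ)/def2-SVP and stay the same at both levels. At M06-2X/def2-TZVP this step's reaction energy is -68.5 kcal/mol; at ωB97M-V/def2-TZVP it is -71.5 kcal/mol; that is a shift of -3.0 kcal/mol. Over 45 counted steps of this class, the shift has a median of -2.6 kcal/mol, eight of ten from -3.1 kcal/mol to -2.2 kcal/mol; this step is among those counted and lies inside that span. On a further step of the class, take 2.6 kcal/mol off its reaction energy at M06-2X/def2-TZVP to estimate the one at ωB97M-V/def2-TZVP, give or take 0.5 kcal/mol, as far as that span reaches from the median; what the margin covers is the shift's spread among the counted steps, not the error of either level. This step by the rule: -68.5 kcal/mol less 2.6 kcal/mol comes to -71.1 kcal/mol; the value computed at ωB97M-V/def2-TZVP is -71.5 kcal/mol; the difference, 0.4 kcal/mol, is inside the margin.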